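Drawn with labels, the step is `c1nc2n(cnc2Cc2ccc(cc2)C)[c:3](n1)[O-:2].[CH3:6][Cl:1]>>n1cn[c:3](n2c1c(nc2)Cc1ccc(C)cc1)[O:2][CH3:6].[Cl-:1]`. On the left, O2 bears the formal negative charge and is bonded to C3, a ring carbon with a ring nitrogen on each side, one of them the bridgehead atom shared by the two fused rings. A benzene ring with a methyl group is attached through a methylene to a carbon of the five-membered ring. C6 is a methyl carbon with three hydrogens and Cl1 as its fourth neighbour; on the right, Cl1 stands alone as chloride. In kind, the step is an SN2 attack on an alkyl halide by an aryloxide. O2-C6 forms and C6-Cl1 breaks.

What has to be known before a height means anything? Which kind of energy, and counted from what? How high does the saddle point stand on each of these counts? To fix the terms, gas-phase electronic energy is meant, counted from the separated molecules, if nothing else is said. The origin of energies and structures is OrbMol v2 (a neural network potential). On those terms the calculation yields a barrier of 15.2 kcal/mol in electronic energy above the separated molecules. A single initial conformer lies behind the barrier.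

Is a bare electronic energy enough? In the treatment of low modes after Grimme, each vibration's entropy lies between that of a harmonic oscillator and that of a free rotor, closer to the rotor the softer the vibration, while zero-point energy and enthalpy stay harmonic. The barrier from the isolated molecules climbs by 10.9 kcal/mol when free energy (1 atm, 298 K, Grimme's treatment of low modes) is used instead of electronic energy. The saddle point then stands at a barrier of 26.1 kcal/mol in free energy above the separate molecules.

What about the zero? Separated molecules are one option; what does the minimum formed by the two partners give? The electronic barrier is 9.0 kcal/mol higher from the partners' complex than from the separated molecules. Seen from there, the saddle point stands at a barrier of 24.2 kcal/mol in electronic energy above the two partners' complex. Next comes a barrier of 24.8 kcal/mol in free energy above the partners' complex. The potential imitates ωB97M-V in def2-TZVPD.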